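I take the step as drawn: `[O-:9][C@@](OCC(F)(F)F)([NH2+:4]CCC)c1c(nc(nc1)-c1ccccc1)OC.c1[c:10]([nH:8]ccc1)=[O:1]>>c1c(cccc1)-c1ncc(c(n1)OC)[C@](OCC(F)(F)F)([NH:4]CCC)[OH:9].c1c[c:10]([OH:1])[n:8]cc1`. The forecaster pictured a very energetic adduct in the gas phase, with ammonium and alkoxide centres side by side. It pictured the pyridone as a shuttle working on both centres at once. In kind, the step is a proton relay through 2-pyridone that turns a zwitterionic tetrahedral adduct into the neutral form.

I commit to the atoms now. On the left, N4 bears H4 and a formal plus charge. O9 bears a formal minus charge. N4 and O9 sit on one carbon, and that carbon also bears the trifluoroethoxy group and the pyrimidine ring. The pyridone ring has six atoms. In it, N8 bears H8, and C10 bears O1 by a double bond. On the right, O9 bears the former H8 and O1 bears the former H4. N8 has lost its hydrogen. Two bonds form, O9-H8 and H4-O1. Two bonds break, N4-H4 and N8-H8. O1-C10 drops to a single bond.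

What should the barrier be? The forecaster reasoned that two strong contacts would bind the partners. It reasoned that each proton would have only a short gap to bridge. It expected slight tightening of the cyclic arrangement and little other heavy-atom reorganisation. The forecaster judged that the barrier should rest on those short gaps.

What about the lengths? The forecaster mistakenly reasoned that O9 would be a far stronger base in the gas phase than the pyridone anion, though O9, as part of an overall neutral zwitterion, is the weaker base. On that reasoning, it expected H8 to move first because O9 should pull hard on the acidic ring hydrogen. It reasoned that the developing pyridone anion would then draw H4 off N4. The forecaster pictured H8 past its midpoint at the energy maximum. It expected H8 to be largely attached to O9 there. It expected N8-H8 to be clearly stretched.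

I turn to the calculation. The energies and structures rest on the neural network potential OrbMol v2. For the energies, barriers count from the minimum at the start of the path, as gas-phase electronic energy; at the reactant end the molecules form a single complex.

How high is the climb? This step has a 5.0 kcal/mol barrier. The blind guess of 3.0 kcal/mol for the barrier proved 2.0 kcal/mol too low. For the whole step I note a reaction energy of -2.7 kcal/mol, from the first minimum to the last, where the products lie together as one complex. A single arrangement and conformer of the partners was followed, and a lower one is not ruled out.

I go to the geometry, and I take the proton H4 now. I begin with N4-H4 measuring 1.05 Å at the reactant end. Next I have N4-H4 of length 1.15 Å at the transition state. Beside it sits H4-O1 at 1.38 Å at the saddle. Then I note H4-O1 at 1.00 Å at the path's product end.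

Bond orders give a second view of the same atoms. The Wiberg bond orders were taken from GFN2-xTB. I read N4-H4 with a bond order of 0.61 at the transition state. Beside it stands H4-O1 with a bond order of 0.27. On the ring I read O1-C10 with a bond order of 1.36.

Now the proton H8, and the oxygen that receives it. I find O9-H8 of length 1.16 Å at the saddle point. The forecast of 1.15 Å for O9-H8 came out 0.01 Å too short. O9-H8 at the saddle point, 1.16 Å, is shorter than H4-O1, 1.38 Å. I also have O9-H8 with a bond order of 0.50 at the saddle. The matching length on the right of the step is O9-H8 at 0.99 Å at the path's end.

One bond remains, the one that H8 leaves. I read N8-H8 with a bond order of 0.37 at the saddle. Its length begins as N8-H8 at 1.05 Å in the path's first minimum. At the transition state I have N8-H8 at 1.34 Å at the saddle. The guess of 1.35 Å for N8-H8 was 0.01 Å too long. The potential mimics ωB97M-V with def2-TZVPD. A shift fitted to DFT on similar steps lowered the energy of the saddle point by three tenths of a kcal/mol. Electronic energies contain no zero-point energy, while a hydrogen moves in this step.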